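In the reaction `[CH2:4]=[N+:9]=[N-:6].COc1ccc(N=[C:3]=[S:5])cc1>>COc1ccc(/N=[C:3]2/[CH2:4][N:9]=[N:6][S:5]2)cc1`, the methylene carbon C4 carries two hydrogens and is bonded to N9, which in turn carries the terminal N6. On the other partner, C3 stands between S5 and a nitrogen that bears a benzene ring with a methoxy group para to it. C4-C3 forms and N6-S5 forms. C4-N9 drops to a single bond, C3-S5 drops to a single bond, and C3, C4, N9, N6 and S5 make up a ring of five atoms, while the aryl-bearing nitrogen stays doubly bonded to C3, outside the ring. The step drawn here, read from left to right, is a 1,3-dipolar cycloaddition of a diazo compound to an isothiocyanate.

How high is the barrier of this step? Which kind of energy stands behind the number, and from which starting point is it counted? Energies are given in electronic energy at ωB97M-V/def2-TZVP//B3LYP-D3(BJ)/def2-SVP in the gas phase and a barrier is counted from the separated molecules, unless something else is named. For the saddle point of this step, the calculation finds a barrier of 15.0 kcal/mol in electronic energy above the separated molecules at ωB97M-V/def2-TZVP//B3LYP-D3(BJ)/def2-SVP in the gas phase.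

The bare electronic energy is the first rung of a ladder of kinds of energy. Zero-point energy comes next, with a barrier of 16.4 kcal/mol in electronic energy with zero-point energy above the separated molecules at ωB97M-V/def2-TZVP//B3LYP-D3(BJ)/def2-SVP in the gas phase. The enthalpy rung stands at a barrier of 15.7 kcal/mol in enthalpy above the separated molecules at ωB97M-V/def2-TZVP//B3LYP-D3(BJ)/def2-SVP in the gas phase. Free energy is the next rung, and the computed value there is a barrier of 27.8 kcal/mol in free energy (harmonic, 1 atm) above the separated molecules at ωB97M-V/def2-TZVP//B3LYP-D3(BJ)/def2-SVP in the gas phase. The treatment of low modes after Grimme gives each vibration an entropy between that of a harmonic oscillator and that of a free rotor, the softer the vibration the nearer to the rotor, while zero-point energy and enthalpy stay harmonic. With these low modes the saddle point carries a barrier of 28.3 kcal/mol in free energy (low modes after Grimme, 1 atm) above the separated molecules at ωB97M-V/def2-TZVP//B3LYP-D3(BJ)/def2-SVP in the gas phase. The last change concerns the standard state, which passes from a pressure to a concentration. The harmonic treatment then yields a barrier of 25.9 kcal/mol in free energy (harmonic, 1 M) above the separated molecules at ωB97M-V/def2-TZVP//B3LYP-D3(BJ)/def2-SVP in the gas phase. The low modes after Grimme, in the same standard state, yield a barrier of 26.4 kcal/mol in free energy (low modes after Grimme, 1 M) above the separated molecules at ωB97M-V/def2-TZVP//B3LYP-D3(BJ)/def2-SVP in the gas phase.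

All of these counts start from the separated molecules. A second start is the complex that the two partners form. From this complex the step has a barrier of 18.4 kcal/mol in electronic energy above the complex of the two partners at ωB97M-V/def2-TZVP//B3LYP-D3(BJ)/def2-SVP in the gas phase. Free energy on this zero brings a barrier of 22.4 kcal/mol in free energy (harmonic, 1 M) above the complex of the two partners at ωB97M-V/def2-TZVP//B3LYP-D3(BJ)/def2-SVP in the gas phase. The low modes after Grimme bring a barrier of 21.0 kcal/mol in free energy (low modes after Grimme, 1 M) above the complex of the two partners at ωB97M-V/def2-TZVP//B3LYP-D3(BJ)/def2-SVP in the gas phase.

How far apart do the two zeros lie? Counted from the complex of the two partners the barrier in electronic energy at B3LYP-D3(BJ)/def2-SVP in the gas phase is 4.6 kcal/mol higher than counted from the separated molecules. The depth of the complex is no sharp number here: in a double-zeta basis close partners borrow each other's basis functions, and that lowers both the complex and the transition state by a few kcal/mol against the separated molecules.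

The remaining question is where the step leads. The path has a reaction energy of -6.3 kcal/mol in electronic energy between the minima at the two ends of the path at B3LYP-D3(BJ)/def2-SVP in the gas phase. The step has a reaction energy of -13.3 kcal/mol in electronic energy between the minima at the two ends of the path at ωB97M-V/def2-TZVP//B3LYP-D3(BJ)/def2-SVP in the gas phase.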